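Student: In `CCOc1ccccc1-[n:5]1[n:2][n:3][c:8](C)[n:1]1>>CCOc1ccccc1[N-:5][N+:1]#[C:8]C.[N:2]#[N:3]`, which bonds have to change, and how high is the barrier to changing them?

Tutor: Two bonds have to break, C8-N3 and N5-N2, and nothing in the drawing joins two atoms that were apart. Two further bonds, C8-N1 and N2-N3, stay in place, and as drawn both are triple bonds on the product side. Let us see how the ring is built. The starting molecule is a tetrazole, a five-membered ring of four nitrogens and one carbon. Start at N5, which carries the aryl ring, and walk round: N5 is bonded to N2, N2 to N3, N3 to C8 and C8 to N1, and N1 is bonded back to N5. C8 carries the methyl group, and the aryl ring has an ethoxy group ortho to N5.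

Now make the two cuts. The two breaking bonds are the ring bonds that flank N2-N3, so this one step removes that pair as a unit, and it leaves as dinitrogen. What remains is an open chain of three atoms: N5, N1 and C8. In that chain, N5 holds the aryl ring and a negative formal charge, N1 holds a positive formal charge, and C8 holds the methyl group. The chain is a nitrile imine. How high is the step that leads there?

Energies are electronic, at B3LYP-D3(BJ)/def2-SVP; the barrier is counted from the minimum at the reactant end of the path; each number in a solvent rests on single points at the gas-phase geometries and is set against the gas phase; 0.5 kcal/mol or less counts as about the same.

The calculation gives this step a barrier of 37.0 kcal/mol in the gas phase.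

With the conductor-like model, acetonitrile raises the barrier by 2.5 kcal/mol; toluene raises it by 1.5 kcal/mol.

N2 and N3 stay bonded to each other on both sides of the arrow.

With SMD, acetonitrile raises the barrier by 3.1 kcal/mol; toluene raises it by 2.0 kcal/mol.

N5 and N1 also stay bonded, and the aryl ring stands on N5 on both sides.

Between the conductor-like model and SMD the barrier differs most for acetonitrile: by 0.6 kcal/mol, SMD's being the higher.

The methyl group stays on C8 from reactant to product.

The charges are IAO charges.

The labelled atoms are N1, N2, N3, N5 and C8, the ring atoms of the tetrazole as drawn; at them C8-N3 and N5-N2 break, while C8-N1 and N2-N3 gain bond order.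

At the transition state the labelled atoms bear 0.47 e less charge, signs aside, than at the reactant end of the path.

In every 100 steps computed alike whose labelled atoms bear over 0.10 e less charge, signs aside, at the transition state, acetonitrile in the conductor-like model lowers the barrier in 31, raises it in 34 and leaves it about the same in 35: this step belongs to the 34 with the higher barrier; in SMD acetonitrile raises this step's barrier.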